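In `O=[C:4]1[CH2:8][C@@H:6](C2CC2)[O:3]1`, a cyclopropyl group and one hydrogen sit on C6, a methylene C8 stands between C6 and the carbonyl carbon C4, and the ring oxygen O3 links C6 to C4 in a four-membered ring. The right-hand side holds two molecules, `O=[C:4]=[CH2:8]` and `C1CC1[CH:6]=[O:3]`. The step drawn here, read from left to right, is a [2+2] cycloreversion of a beta-lactone to a ketene and a carbonyl compound. C4 carries the carbonyl oxygen outside the ring. Two bonds break, C8-C6 and O3-C4, and the four-membered ring is gone. C8-C4 rises to a double bond, which gives the ketene: C4 is double-bonded to both C8 and its oxygen, and C8 is a methylene end. C6-O3 rises to a double bond, which gives the aldehyde. C6, a stereocentre on the left, is the aldehyde carbon on the right, with O3 as its carbonyl oxygen. The geometries come from B3LYP-D3(BJ)/def2-SVP and stay the same at both levels; reaction energies are differences between the separate, relaxed molecules of the two sides; electronic energies in the gas phase are used throughout. From B3LYP-D3(BJ)/def2-SVP to ωB97M-V/def2-TZVP this step's reaction energy goes from 28.4 kcal/mol to 29.0 kcal/mol; that is a shift of +0.6 kcal/mol. For this class (167 counted steps), the shift has its median at +1.3 kcal/mol; 0.0 kcal/mol to +1.8 kcal/mol holds eight of ten; among those counted, this step lies inside that span. With a further step of this class in hand, the class's rule gives its reaction energy at ωB97M-V/def2-TZVP as the one at B3LYP-D3(BJ)/def2-SVP plus 1.3 kcal/mol, give or take 1.3 kcal/mol, that span's farthest reach from its median; it is the shift's spread that the margin measures: how near either level comes to the true value is another matter. Applied to this step, the rule turns 28.4 kcal/mol into 29.7 kcal/mol (plus 1.3 kcal/mol); at ωB97M-V/def2-TZVP the calculation gives 29.0 kcal/mol; 0.7 kcal/mol apart, inside the margin.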